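Which bonds change in the step `C/[C:3]([CH-:1][N+:9]#[C:2]c1ccc(Br)cc1)=[N:7]\C1CC1>>C[c:3]1[cH:1][n:9][c:2](-c2ccc(Br)cc2)[n:7]1C1CC1`, and how high is its barrier?

The step drawn here, read from left to right, is a ring closure of a C-imidoyl nitrile ylide to an imidazole.

The bond that has to be made is C2-N7, and no bond has to be broken. In the reactant, C2, N9, C1, C3 and N7 form an unbranched chain, with C2 and N7 at its two ends and unbonded to each other. C2 carries a para-bromophenyl group and is triply bonded to N9, which has a formal positive charge. N9 is singly bonded to C1, a carbon that holds one hydrogen and a formal negative charge. C1 is singly bonded to C3, which carries a methyl group and is doubly bonded to N7. N7 is an imine nitrogen carrying a cyclopropyl group.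

When C2-N7 forms, the two ends of the chain join and a five-membered imidazole ring closes. C3-N7 drops to a single bond and C1-C3 rises to a double bond. C2-N9, a triple bond in the reactant, is a double bond in the product. The product has no formal charges. C2 now bears two ring nitrogens as well as its aryl group, and N7 is a ring nitrogen bonded to C2, C3 and the cyclopropyl group.

Electronic energies in the gas phase, barriers from the reactant at its lowest located minimum; both levels on geometries from B3LYP-D3(BJ)/def2-SVP.

At B3LYP-D3(BJ)/def2-SVP this step's barrier is 1.8 kcal/mol, at ωB97M-V/def2-TZVP 0.9 kcal/mol: a move by -0.9 kcal/mol.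

The moves of 77 steps computed alike in its class have the median -0.5 kcal/mol; eight of ten moves range from -1.1 kcal/mol to +1.0 kcal/mol: this step lies inside that span.

In the median the class hardly moves, by -0.5 kcal/mol: what matters is the allowance; the barrier at ωB97M-V/def2-TZVP of a next step computed alike is estimated by its barrier at B3LYP-D3(BJ)/def2-SVP with the class's median added, give or take 1.5 kcal/mol: of the steps counted, eight of ten or more bear that out.

Left as it stands, this step's 1.8 kcal/mol at B3LYP-D3(BJ)/def2-SVP lies 0.9 kcal/mol from its barrier at ωB97M-V/def2-TZVP; the class's median added gives a sum of 1.3 kcal/mol, 0.4 kcal/mol away: within the allowance.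

This step does not belong to the 77 steps counted.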